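Which groups sit at the reacting atoms? In the step `C/[CH:8]=[N+:7](/C)[O-:3].C[C:5]#[C:4]c1ncco1>>C[C@H:8]1[N:7](C)[O:3][C:5](C)=[C:4]1c1ncco1`, C8 carries a methyl group and a hydrogen and is doubly bonded to N7, which carries a methyl group and the formally negative oxygen O3. In the other partner, C4 carries the oxazole ring and C5 carries a methyl group, with a triple bond between them.

The step drawn here, read from left to right, is a 1,3-dipolar cycloaddition of a nitrone to an alkyne.

Which bonds change? Two bonds form, C8-C4 and O3-C5, so a ring of five atoms closes. C8-N7 drops to a single bond, and C4-C5 drops to a double bond.

What would the structures lead one to expect? The forecaster reasoned that the oxazole ring should lower the vacant orbital of the alkyne and, mistakenly, that it should make C4 the better partner for a nucleophilic C8; in fact an acceptor on C4 makes C5 the electrophilic carbon, and the nucleophilic end of a nitrone is the oxygen. It thought, probably wrongly, that the methyl group on C5 would reinforce this supposed polarisation; a methyl group there tends instead to push pi electron density towards C4. The forecaster judged the nitrone to be reactive. Distorting the linear alkyne was expected to cost energy. The forecaster inferred a barrier from these effects, counted above the complex. For the reaction energy, it reasoned that two new sigma bonds should outweigh the lost pi bonds. It thought that conjugation between the new double bond and the oxazole ring would keep some stabilisation. Losing the triple bond was expected to temper the gain.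

How high is the barrier, then? Energies are given in electronic energy at ωB97M-V/def2-TZVP//B3LYP-D3(BJ)/def2-SVP in the gas phase and a barrier is counted from the complex of the two partners, unless something else is named. The calculation places the saddle point at an 18.1 kcal/mol barrier above the complex of the two partners, in electronic energy at ωB97M-V/def2-TZVP//B3LYP-D3(BJ)/def2-SVP in the gas phase. The blind forecast of 15.0 kcal/mol for the barrier in electronic energy above the complex of the two partners at ωB97M-V/def2-TZVP//B3LYP-D3(BJ)/def2-SVP in the gas phase turned out 3.1 kcal/mol too low.

What becomes of that number as the kind of energy changes? With zero-point energy included, the saddle point stands at an 18.4 kcal/mol barrier above the complex of the two partners, in electronic energy with zero-point energy at ωB97M-V/def2-TZVP//B3LYP-D3(BJ)/def2-SVP in the gas phase.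

The enthalpy of activation is the enthalpy difference between the saddle point and its starting point: electronic energy plus zero-point energy, thermal energy and the pressure-volume term. Here the value is a 17.3 kcal/mol barrier above the complex of the two partners, in enthalpy at ωB97M-V/def2-TZVP//B3LYP-D3(BJ)/def2-SVP in the gas phase.

The next kind is free energy, which brings a 21.2 kcal/mol barrier above the complex of the two partners, in free energy (harmonic, 1 atm) at ωB97M-V/def2-TZVP//B3LYP-D3(BJ)/def2-SVP in the gas phase. The low modes then have their turn, with a 20.1 kcal/mol barrier above the complex of the two partners, in free energy (low modes after Grimme, 1 atm) at ωB97M-V/def2-TZVP//B3LYP-D3(BJ)/def2-SVP in the gas phase. A change of standard state gives a 21.2 kcal/mol barrier above the complex of the two partners, in free energy (harmonic, 1 M) at ωB97M-V/def2-TZVP//B3LYP-D3(BJ)/def2-SVP in the gas phase. Beside it stands a 20.1 kcal/mol barrier above the complex of the two partners, in free energy (low modes after Grimme, 1 M) at ωB97M-V/def2-TZVP//B3LYP-D3(BJ)/def2-SVP in the gas phase.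

What do other levels give on the same geometries? With the saddle point and the minima on both sides kept as optimised at B3LYP-D3(BJ)/def2-SVP, the barrier in electronic energy above the complex of the two partners in the gas phase comes to 16.5 kcal/mol at B3LYP-D3(BJ)/def2-SVP, 16.8 kcal/mol at M06-2X/6-31G(d), 19.4 kcal/mol at M06-2X/def2-TZVP, 14.6 kcal/mol at PBE0-D3(BJ)/def2-SVP and 18.1 kcal/mol at ωB97M-V/def2-TZVP.

Each of these can also be read against the geometry's own level. With B3LYP-D3(BJ)/def2-SVP as the reference, M06-2X/6-31G(d)//B3LYP-D3(BJ)/def2-SVP moves the barrier, counted from the complex of the two partners, by no more than 0.3 kcal/mol, in electronic energy in the gas phase: the two values count as about the same. With B3LYP-D3(BJ)/def2-SVP as the reference, M06-2X/def2-TZVP//B3LYP-D3(BJ)/def2-SVP gives a barrier, counted from the complex of the two partners, that is 2.9 kcal/mol higher, in electronic energy in the gas phase. With B3LYP-D3(BJ)/def2-SVP as the reference, PBE0-D3(BJ)/def2-SVP//B3LYP-D3(BJ)/def2-SVP gives a barrier, counted from the complex of the two partners, that is 1.9 kcal/mol lower, in electronic energy in the gas phase.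

Where does the step lead? The path ends with a reaction energy that comes to -46.5 kcal/mol between the minima at the two ends of the path, in electronic energy at ωB97M-V/def2-TZVP//B3LYP-D3(BJ)/def2-SVP in the gas phase. The blind forecast of -38.0 kcal/mol for the reaction energy in electronic energy between the minima at the two ends of the path at ωB97M-V/def2-TZVP//B3LYP-D3(BJ)/def2-SVP in the gas phase turned out 8.5 kcal/mol too high. Beside it stands a reaction energy that comes to -42.8 kcal/mol between the minima at the two ends of the path, in electronic energy at B3LYP-D3(BJ)/def2-SVP in the gas phase.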